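`FC(F)[N+:6]#[C-:1].Cl[c:4]1[n:11][n:10][c:2](Cl)[n:9][n:3]1`

The structures as drawn put a chlorine on each of the ring carbons C2 and C4 and a difluoromethyl group on N6, the neighbour of the terminal carbon C1: `FC(F)[N+:6]#[C-:1].Cl[c:4]1[n:11][n:10][c:2](Cl)[n:9][n:3]1>>FC(F)[N:6]=[C:1]1[C@:4]2(Cl)[N:11]=[N:10][C@@:2]1(Cl)[N:9]=[N:3]2`. Partner A is `[C-:1]#[N+:6]C(F)F`, which bears C1 and N6, and partner B is `Cl[c:4]1[n:11][n:10][c:2](Cl)[n:9][n:3]1`, which bears C2, N3, C4, N9, N10 and N11. The step drawn here, read from left to right, is a [4+1] cycloaddition of an isocyanide to a 1,2,4,5-tetrazine.

Partner B is a ring of six atoms. Each of C2 and C4 has two ring nitrogens as neighbours, and two nitrogens separate these carbons on either side of the ring. Two bonds form, C1-C4 and C1-C2, and both end on C1. In the product N3-N9 and N10-N11 are drawn as double bonds, while C4-N3, C4-N11, N9-C2 and C2-N10 are drawn as single bonds. C1 is joined to N6 by a double bond in the product. Nothing is drawn as leaving: both chlorines stay on their carbons, and the difluoromethyl group stays on N6.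

From the structures one would expect these substituents to pull in opposite directions. The forecaster reasoned that the two chlorines would make partner B a better acceptor for the lone pair of C1. It reasoned that the difluoromethyl group would weaken the nucleophilicity of C1 and that the attack would be harder than for an alkyl isocyanide. Building the bicyclic skeleton should cost energy, and the two new carbon-carbon bonds should repay it only late along the path. The forecaster judged these effects to fix the barrier above the complex of the two partners. The forecaster assumed that donation of the lone pair of C1 would lead and that the second contact would lag. It expected C1-C2 to be well formed and further along at the transition state, with C1-C4 still long.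

The geometry of the saddle point comes next. The optimised structure has C1-C4 at 2.03 Å and C1-C2 at 2.04 Å at the transition state. The forecast of 2.45 Å for C1-C4 was 0.42 Å too long. The forecast of 2.02 Å for C1-C2 was 0.02 Å too short, which counts as a hit.

How far have the bonds changed at this point? The charges are IAO charges and the bond orders are of Wiberg's kind, in the IAO basis, at B3LYP-D3(BJ)/def2-SVP. For the two new bonds, the bond order of C1-C4 at the transition state, 0.37, and that of C1-C2, 0.37, are about the same. C1-C4 stands at 43% of its change in bond order at the transition state, and C1-C2 stands at 42% of its change in bond order. The blind forecast that C1-C2 would be further along than C1-C4 at the transition state does not hold: C1-C4 and C1-C2 are about equally far along at the transition state. Along the path C1-C4 and C1-C2 change together. The saddle point is central, and the path has a single stage. Within the ring, the optimised structure carries a bond order of 1.60 for N3-N9 at the transition state and a bond order of 1.19 for C4-N3.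

How high is the step? Energies enter here: the level is ωB97M-V/def2-TZVP//B3LYP-D3(BJ)/def2-SVP in the gas phase, the energies are given in free energy (low modes after Grimme, 1 M) and a barrier is counted from the complex of the two partners, unless something else is named. The calculation gives a barrier of 23.7 kcal/mol above the complex of the two partners, in free energy (low modes after Grimme, 1 M) at ωB97M-V/def2-TZVP//B3LYP-D3(BJ)/def2-SVP in the gas phase. The blind forecast of 22.0 kcal/mol for the barrier in free energy (low modes after Grimme, 1 M) above the complex of the two partners at ωB97M-V/def2-TZVP//B3LYP-D3(BJ)/def2-SVP in the gas phase was 1.7 kcal/mol too low, which counts as a hit.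

What does it cost to bend each partner into shape? The electronic distortion energy of partner A at B3LYP-D3(BJ)/def2-SVP in the gas phase, 0.1 kcal/mol, is smaller than that of partner B, 29.9 kcal/mol. The 0.1 kcal/mol of electronic energy to distort partner A, the 29.9 kcal/mol of electronic energy to distort partner B and the electronic interaction energy of -16.5 kcal/mol between them add up to the barrier of 13.5 kcal/mol in electronic energy above the separated molecules at B3LYP-D3(BJ)/def2-SVP in the gas phase.

And where does the step end? The path closes with a -0.7 kcal/mol reaction energy between the minima at the two ends of the path, in free energy (low modes after Grimme, 1 M) at ωB97M-V/def2-TZVP//B3LYP-D3(BJ)/def2-SVP in the gas phase.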